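Which carbon of a terminal triple bond ends up bonded to the carbonyl carbon when `O=C=C(F)F` meets `C#CCCOC`? The question can only be put properly once the atoms have names. In `O=[C:9]=[C:3](F)F` the carbonyl carbon is C9 and the carbon bearing both fluorines is C3, and these two share a double bond. In `COCC[C:7]#[CH:2]` C7 carries the methoxyethyl chain and C2 holds the hydrogen, and these two share a triple bond. C9 can bond to just one of C7 and C2, and C3 then takes the remaining carbon. That leaves two ways of pairing the ends.

One is the substituted carbon to carbonyl carbon path, `O=[C:9]=[C:3](F)F.COCC[C:7]#[CH:2]>>COCC[C:7]1=[CH:2][C:3](F)(F)[C:9]1=O`. There C9-C7 forms, and C3-C2 forms as well. The other is the unsubstituted carbon to carbonyl carbon path, `O=[C:9]=[C:3](F)F.COCC[C:7]#[CH:2]>>COCC[C:7]1=[CH:2][C:9](=O)[C:3]1(F)F`. There C9-C2 forms, and C3-C7 forms as well. On each path C3-C9 drops to a single bond, while C7 and C2 stay joined, by a double bond in the product. The products are `COCCC1=CC(F)(F)C1=O` and `COCCC1=CC(=O)C1(F)F`, and each holds a four-membered ring of carbons. They are isomers, and they differ in the neighbours of the carbonyl group: in the one it stands next to the carbon with the chain, in the other next to the carbon with the hydrogen.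

The drawings end there, and several things still have to be known. Where along each path does the transition state stand? Do the two new bonds keep pace on the way to it? How high is each barrier? And what separates the two transition states?

Any talk of progress needs a definition, and here it is this: the bond orders are of Wiberg's kind, in the IAO basis and the charges are IAO charges, at B3LYP-D3(BJ)/def2-SVP. Position comes to begin with: the transition state is early in both paths. Now the pace of the new bonds, taking the paths in turn. At the transition state of the substituted carbon to carbonyl carbon path, C9-C7 is further along than C3-C2. For the other path the calculation finds that C9-C2 is further along than C3-C7 at the transition state of the unsubstituted carbon to carbonyl carbon path.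

Heights come next, and a sceptic wants their terms fixed beforehand: what follows is electronic energy at ωB97M-V/def2-TZVP on geometries from B3LYP-D3(BJ)/def2-SVP in the gas phase, with each barrier counted from the separated molecules, wherever nothing else is named. How high are the two barriers, then? Going from the unsubstituted carbon to carbonyl carbon path to the substituted carbon to carbonyl carbon path raises the barrier in electronic energy above the separated molecules at ωB97M-V/def2-TZVP//B3LYP-D3(BJ)/def2-SVP in the gas phase by 1.6 kcal/mol, from 6.6 kcal/mol to 8.2 kcal/mol. On those two numbers, the unsubstituted carbon to carbonyl carbon path is favoured over the substituted carbon to carbonyl carbon path, of the paths computed.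

Where might that gap come from? Is it already present in the products? The reaction energy in electronic energy between the separate, relaxed molecules of the two sides at ωB97M-V/def2-TZVP//B3LYP-D3(BJ)/def2-SVP in the gas phase on the unsubstituted carbon to carbonyl carbon path, -73.6 kcal/mol, and that on the substituted carbon to carbonyl carbon path, -73.9 kcal/mol, are about the same.

Then the transition states have to be examined. Are they alike in overall progress? The two paths are about the same in the mean share of their change in bond order that the two forming bonds have made and the charge on C9, all at the transition state. What remains to compare is the balance between the two new bonds. The synchronicity at the transition state of the substituted carbon to carbonyl carbon path, 0.43, is larger than that at the transition state of the unsubstituted carbon to carbonyl carbon path, 0.36.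

Besides C9, the atoms that change partners from one path to the other are C3, C2 and C7, and their charges can be set side by side. The calculation places a charge of 0.38 e on C3 at the transition state of the substituted carbon to carbonyl carbon path, a charge of -0.13 e on C2 and a charge of 0.04 e on C7. Beside these stand a charge of 0.36 e on C3 at the transition state of the unsubstituted carbon to carbonyl carbon path, a charge of -0.20 e on C2 and a charge of 0.08 e on C7.

One check is left for the sceptic: how far does the gap hang on the method? The barrier in electronic energy above the separated molecules at B3LYP-D3(BJ)/def2-SVP in the gas phase on the unsubstituted carbon to carbonyl carbon path, 0.8 kcal/mol, is lower than that on the substituted carbon to carbonyl carbon path, 3.5 kcal/mol.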